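The bonds to be made and broken stand in the labels of the reaction `C[S@:7]([CH2:5][CH3:8])=[N:2]S(=O)(=O)C1CCC1>>[CH2:8]=[CH2:5].C[S:7][NH:2]S(=O)(=O)C1CCC1`. As drawn, from left to right, this step is a syn elimination of a sulfilimine over five centres, the nitrogen taking the beta hydrogen, giving an alkene and a sulfenamide. On the left is one molecule, the sulfilimine `[CH3:8][CH2:5][S@@:7](C)=[N:2]S(=O)(=O)C1CCC1`. Its sulfur S7 carries a methyl group and an ethyl group and is drawn with a double bond to N2. The ethyl group is joined to S7 through its methylene carbon C5, and its methyl carbon C8 holds H8 among its three hydrogens. N2 bears a sulfonyl group, and S7 is drawn as a stereocentre. That sulfonyl group carries two oxygens and a cyclobutyl group, a ring of four carbons. On the right stand two molecules. One is ethene, `[CH2:8]=[CH2:5]`, built from C8, C5 and their remaining hydrogens. C8-C5 rises to a double bond. The other is the sulfenamide `C[S:7][NH:2]S(=O)(=O)C1CCC1`. H8-N2 is the new bond there, and N2 holds the former H8 and the sulfonyl group beside the sulfur. H8-C8 is gone from the ethene. C5-S7 is lost, leaving S7 with its methyl group and a single bond to N2. S7 carries no stereo mark on this side. Each reaction energy is taken between the separate, relaxed molecules of the two sides; only the level of the energy changes: the geometries are those of B3LYP-D3(BJ)/def2-SVP; electronic energies in the gas phase are used throughout. The reaction energy of this step is -6.0 kcal/mol at B3LYP/def2-SVP, 2.1 kcal/mol at B3LYP-D3(BJ)/def2-SVP; that is a shift of +8.1 kcal/mol; so the reaction energy changes sign with the level. Over 39 counted steps of this class, shifts run from +5.8 kcal/mol to +9.8 kcal/mol in eight cases of ten, with a median of +6.6 kcal/mol; this step is among those counted and lies inside that span. For a further step in this class, add 6.6 kcal/mol to the value at B3LYP/def2-SVP, and the result estimates its reaction energy at B3LYP-D3(BJ)/def2-SVP; the margin is 3.2 kcal/mol, that span's farthest reach from its median; it is the shift's spread that the margin measures: how near either level comes to the true value is another matter. On this step: -6.0 kcal/mol plus 6.6 kcal/mol gives 0.6 kcal/mol; the value computed at B3LYP-D3(BJ)/def2-SVP is 2.1 kcal/mol, 1.5 kcal/mol away, inside the margin.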